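`N#CC[N:6]=[N+:4]=[N-:2].C[C:7](C)=[CH:8]C=O>>C[C:7]1(C)[N:6](CC#N)[N:4]=[N:2][C@H:8]1C=O`

`N#CC[N:6]=[N+:4]=[N-:2].CC(=O)O[CH:8]=[C:7](C)C>>CC(=O)O[C@@H:8]1[N:2]=[N:4][N:6](CC#N)[C:7]1(C)C`

The two reactions shown share their class: either one, taken from left to right as drawn, is a 1,3-dipolar cycloaddition of an azide to an alkene.

The one change between the two drawings is the group on C8: a formyl group in the formyl member, an acetoxy group in the acetoxy member. The left-hand side of each reaction has two separate molecules. One is the same azide in both, a chain N6, N4, N2 with a cyanomethyl group on N6. The other is an alkene with a C7-C8 double bond, two methyl groups on C7, and on C8 one hydrogen and the group that differs. The right-hand side of each reaction is one molecule, with a five-membered ring of N6, N4, N2, C8 and C7. The same bonds change in both reactions. N6-C7 and N2-C8 are new bonds on the right-hand side. C7-C8 drops to a single bond, and N6-N4 drops to a single bond. The formal plus charge on N4 and the formal minus charge on N2 are gone on the right-hand side. The changed group sits directly on C8, an atom whose bonds change: on the left-hand side on a carbon of the alkene double bond, on the right-hand side on the ring carbon bonded to N2 and C7. The formyl group is attached through its carbon, the acetoxy group through an oxygen.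

What is compared throughout is the electronic reaction energy in the gas phase; structures are not part of the comparison: reactants and products are those optimised at B3LYP-D3(BJ)/def2-SVP for both levels; both reaction energies are defined alike: the difference between the separate, relaxed molecules of the two sides, with the left-hand side subtracted; lower means more negative or less positive, and a lower member is named only where the two differ by more than 1.0 kcal/mol.

Taken at B3LYP-D3(BJ)/def2-SVP, the reaction energy is -24.2 kcal/mol in the formyl member's case and -29.9 kcal/mol in the acetoxy member's; the two differ by 5.7 kcal/mol, with the acetoxy member the lower.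

The formyl member has a reaction energy of -17.4 kcal/mol at B3LYP-D3(BJ)/def2-TZVP, the acetoxy member one of -22.6 kcal/mol: the acetoxy member is lower in reaction energy by 5.2 kcal/mol.

Subtracting the formyl member's reaction energy from the acetoxy member's gives the energy of a formal exchange: the acetoxy member's reaction forwards, the formyl member's backwards.

The formyl member's reaction energy shifts by +6.8 kcal/mol between B3LYP-D3(BJ)/def2-SVP and B3LYP-D3(BJ)/def2-TZVP; the acetoxy member's shifts by +7.3 kcal/mol; the difference between the two changes by 0.5 kcal/mol, from -5.7 kcal/mol to -5.2 kcal/mol.

For this class the count runs over 490 pairs, which draw on 505 reactions: by size, reaction energies shift by 6.8 kcal/mol in the median and differences change by 0.4 kcal/mol; eight in ten differences change by no more than 0.9 kcal/mol; 350 pairs can be ranked at B3LYP-D3(BJ)/def2-SVP, and at B3LYP-D3(BJ)/def2-TZVP the ranking is unchanged in 299, reversed in 1 and lost, as too close, in 50; this pair was itself counted.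

If a further pair from the class is to be judged, take the difference at B3LYP-D3(BJ)/def2-TZVP to be its value at B3LYP-D3(BJ)/def2-SVP: within 0.9 kcal/mol of that value eight times out of ten; the ranking is kept in 299 of 350 ranked pairs; one reaction energy alone shifts by 6.8 kcal/mol in the median, at least double the 0.4 kcal/mol of a difference; what is measured is the change of level, not the error of either level.

Carried over unchanged, this pair's difference would be off by 0.5 kcal/mol, within the 0.9 kcal/mol allowed; the acetoxy member stays the lower member, at B3LYP-D3(BJ)/def2-SVP and at B3LYP-D3(BJ)/def2-TZVP.

How often such an estimate holds was counted on some computed cases of the class; for further cases it may hold less often.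

With the geometries unchanged, a better level, ωB97M-V/def2-TZVP, gives reaction energies of -29.1 kcal/mol for the formyl member and -33.5 kcal/mol for the acetoxy member.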